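Picture somebody who sees nothing but two drawn molecules and has to say how they will join. The forecaster thought at once of two new bonds made in one transition state. Let me give you the cast. In this reaction, partner A is `[CH2:5]=[N+:6](C)[N-:3]C(C)=O`, which bears N3, C5 and N6, and partner B is `[CH2:7]=[CH:8]CCC`, which bears C7 and C8. As drawn, N3 carries a formal negative charge and an acetyl group, N6 carries a formal positive charge and a methyl group, and C5 is a methylene end. C7 is the methylene end of the other molecule, and C8 bears the propyl chain. C5-C8 forms and N3-C7 forms, and the product contains a five-membered ring with two nitrogen atoms side by side. The path in question is the endo one.

What did the forecaster make of the acetyl group? The forecaster reasoned that it would pull electron density off N3. It thought that N3 would therefore be a weaker nucleophile, so that its bond to C7 would be delayed. The forecaster judged C5 to be the electrophilic end, and it expected that end to engage the alkene sooner. On the lengths, the forecaster expected the carbon-carbon contact to be the shorter of the two. It reasoned, mistakenly, that a forming nitrogen-carbon contact should in any case be somewhat longer at like progress; a nitrogen-carbon single bond is in fact shorter than a carbon-carbon one.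

And the look of the transition state? The forecaster pictured both contacts as still distant from their final lengths, with the ring only partly closed, and it concluded that the transition state would be central. For the barrier, the forecaster argued that the propyl group would polarise the alkene only weakly, so that neither frontier interaction should be strong. It expected a climb above that of more reactive alkenes, counted from the complex of the two molecules.

Now turn to the optimised saddle point, and start with geometry. The carbon-carbon contact appears as a C5-C8 distance of 2.23 Å at the transition state. The forecast of 2.20 Å for C5-C8 is 0.03 Å shorter than the calculated value and counts as a hit. What about the nitrogen end? There the structure has an N3-C7 distance of 2.28 Å. For this second contact, the forecast of 2.35 Å for N3-C7 is 0.07 Å longer than the calculated value and counts as a hit.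

How far have the bonds come? A word on definitions before you read on: the charges are IAO charges and the bond orders are of Wiberg's kind, in the IAO basis, at B3LYP-D3(BJ)/def2-SVP. By that count, C5-C8 has made 35% of its change in bond order at the transition state, and N3-C7 has made 28% of its change in bond order. Across the pair, the two forming bonds have made 31% of their change in bond order on average. As to where the saddle point lies along the path, the blind forecast that the transition state would be central does not hold: this is an early transition state.

That leaves the height of the climb. You need the convention for it: what follows is free energy (harmonic, 1 atm) at B3LYP-D3(BJ)/def2-TZVP on geometries from B3LYP-D3(BJ)/def2-SVP in the gas phase wherever nothing else is named, with each barrier counted from the complex of the two partners. The calculation finds an 18.0 kcal/mol barrier in free energy (harmonic, 1 atm) above the complex of the two partners at B3LYP-D3(BJ)/def2-TZVP//B3LYP-D3(BJ)/def2-SVP in the gas phase. On that height, the blind forecast of 24.0 kcal/mol for the barrier in free energy (harmonic, 1 atm) above the complex of the two partners at B3LYP-D3(BJ)/def2-TZVP//B3LYP-D3(BJ)/def2-SVP in the gas phase lies 6.0 kcal/mol over the calculated value.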